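What stays the same has to be pinned down before anything is compared. In both reactions the aldehyde is `Fc1cc(F)cc([CH:8]=[O:9])c1`, the other partner is a furan ring, and the two meet in the same way, drawn here for the ethyl member: `CC[c:1]1o[cH:6][cH:2][cH:3]1.Fc1cc(F)cc([CH:8]=[O:9])c1>>CC[C@@:1]12O[C@@H:6]([CH:2]=[CH:3]1)[O:9][C@@H:8]2c1cc(F)cc(F)c1`. Two bonds form, C1-C8 and C6-O9. The C8-O9 double bond drops to a single bond. In the ring, C3-C2 rises to a double bond, while C1-C3 and C2-C6 drop to single bonds.

What differs? Only the group on C1: the ethyl member starts from `CC[c:1]1[cH:3][cH:2][cH:6]o1`, the methoxy member from `CO[c:1]1[cH:3][cH:2][cH:6]o1`. C1 gains a bond, C1-C8, and the change sits directly on that reacting atom. C6, at the other end of the ring's reacting stretch, carries a hydrogen in both.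

Three things have to be known. Does the swap touch the barrier, and in which direction? Does it touch the bond at C1 alone, or the bond at C6 as well? Does it reach the end of the step?

Energies need a convention: unless something else is named, barriers are counted from the separated molecules and given in electronic energy, in the gas phase, at ωB97M-V/def2-TZVP//B3LYP-D3(BJ)/def2-SVP. The members are compared by their exo transition states, and the endo ones are left out. The ethyl member comes to a barrier for the ethyl member of 22.8 kcal/mol in electronic energy above the separated molecules at ωB97M-V/def2-TZVP//B3LYP-D3(BJ)/def2-SVP in the gas phase. The methoxy member has a barrier for the methoxy member of 23.8 kcal/mol in electronic energy above the separated molecules at ωB97M-V/def2-TZVP//B3LYP-D3(BJ)/def2-SVP in the gas phase. Put side by side, the barrier in electronic energy above the separated molecules at ωB97M-V/def2-TZVP//B3LYP-D3(BJ)/def2-SVP in the gas phase of the ethyl member lies 1.1 kcal/mol below that of the methoxy member.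

Where are the atoms at the saddle point? The group sits on C1. The bond to ask about next is C1-C8. How long is it there? C1-C8 at the transition state of the methoxy member, 2.01 Å, is longer than that bond at the transition state of the ethyl member, 1.96 Å. And C6-O9, at the other end? C6-O9 at the transition state of the methoxy member, 1.84 Å, is shorter than that bond at the transition state of the ethyl member, 1.88 Å.

How far each bond has come along its own change is a separate question, and it needs bond orders: the bond orders are of Wiberg's kind, in the IAO basis, at B3LYP-D3(BJ)/def2-SVP. The two members are about the same in the share of its change in bond order that C1-C8 has made and the share of its change in bond order that C6-O9 has made, all at the transition state. Which of the two new bonds stands further along in the methoxy member? C1-C8 and C6-O9 are about equally far along at the transition state of the methoxy member. And where on the path does the saddle point stand? The transition state is central in both members.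

Where does the step end? The reaction energy in electronic energy between the separate, relaxed molecules of the two sides at ωB97M-V/def2-TZVP//B3LYP-D3(BJ)/def2-SVP in the gas phase for the methoxy member, -0.1 kcal/mol, is lower than that for the ethyl member, 1.3 kcal/mol.

One more thing has to be known: how far does the comparison of barriers hang on the method? The barrier in electronic energy above the separated molecules at B3LYP-D3(BJ)/def2-SVP in the gas phase for the methoxy member, 22.3 kcal/mol, and that for the ethyl member, 22.6 kcal/mol, are about the same.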